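On the carbodiimide `C[N:7]=[C:1]=NCC#N`, C1 sits between two nitrogens and carries no hydrogen. N7 carries a methyl group, and the other nitrogen carries a methylene group with a cyano group on it. The partner is the carboxylic acid `C[C:5](=[O:6])[OH:3]`, where C5 carries a methyl group, the carbonyl oxygen O6 and the hydroxyl oxygen O3, which holds H3. The product side is one molecule, `C[NH:7]/[C:1](=N/CC#N)[O:6][C:5](C)=[O:3]`, and it holds every atom of the two reactants. As drawn, from left to right, this step is an addition of a carboxylic acid to a carbodiimide over a ring of six, giving the O-acylisourea.

Two bonds are new on the product side, N7-H3 and C1-O6, and one is gone, O3-H3. H3 passes from O3 to N7, which now carries the methyl group, the former H3 and C1. O6, the carbonyl oxygen of the acid, now links C1 to C5. N7-C1 drops to a single bond. O6-C5 drops to a single bond as well. C5-O3 rises to a double bond, and O3 is the carbonyl oxygen of the acyl group in the product. C1 now carries N7, O6 and, by a double bond, the nitrogen with the methylene group.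

The energies are electronic, in the gas phase; a reaction energy is the difference between the separate, relaxed molecules of the two sides; the two levels differ in how the energy is computed, not in the structures: the geometries are those of B3LYP-D3(BJ)/def2-SVP. This step's reaction energy reads -25.3 kcal/mol at B3LYP-D3(BJ)/def2-SVP and -18.3 kcal/mol at B3LYP-D3(BJ)/def2-TZVP; the shift is +7.0 kcal/mol. In this class, with 49 steps counted, the median shift is +6.5 kcal/mol, with eight of ten between +6.1 kcal/mol and +7.3 kcal/mol; among those counted, this step lies inside that span. On a further step of the class, the reaction energy at B3LYP-D3(BJ)/def2-TZVP is estimated as the one at B3LYP-D3(BJ)/def2-SVP plus 6.5 kcal/mol, usually to within 0.8 kcal/mol (how far that span reaches from its median); it is the shift's spread that the margin measures: how near either level comes to the true value is another matter. Applied to this step, the rule turns -25.3 kcal/mol into -18.8 kcal/mol (plus 6.5 kcal/mol); the value computed at B3LYP-D3(BJ)/def2-TZVP is -18.3 kcal/mol; the difference, 0.5 kcal/mol, is inside the margin.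

How often such an estimate holds was counted on some computed cases of the class; for further cases it may hold less often.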